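Picture the forecaster's first thought on seeing the two molecules: the forecaster reasoned that two hydrogens would pass from one molecule to the other in a single ring-shaped event. Let us name the players. You have `C[CH2:9][CH3:7]` and `N[CH:5]=[O:6]`, and partner A is `C[CH2:9][CH3:7]`, which bears H7, C7, H9 and C9, and partner B is `N[CH:5]=[O:6]`, which bears C5 and O6.

Read the drawn structures with me. H9 sits on C9 and H7 sits on C7. The H9-C9 bond breaks and the H7-C7 bond breaks. On the other molecule, the O6-H9 bond forms and the C5-H7 bond forms. The C9-C7 bond rises to a double bond, and the C5-O6 bond drops to a single bond. How many atoms take part in the ring? Six, and you can count them: C5, O6, H9, C9, C7, H7.

What did the forecaster make of this? The forecaster thought that neither molecule would offer anything to ease the transfer. It reasoned that the amino group should make the carbonyl carbon reluctant to accept a hydrogen. The forecaster argued that taking two hydrogens away from the hydrocarbon should cost more than saturating the carbonyl group gives back. The step was therefore expected to be endothermic, and the barrier was expected to be very high. The forecaster inferred that an endothermic step should have a late transition state. It would then show a stretched bond from H9 to its carbon, and the new bond from H9 to oxygen should already be short.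

Now to the calculation, geometry first. At the saddle point you find lengths of 1.32 Å for C5-H7 and 1.16 Å for O6-H9 and 1.39 Å for H7-C7 and 1.43 Å for H9-C9 at the transition state. For scale, the calculation gives an H9-C9 distance of 1.10 Å at the reactant end of the path and an O6-H9 distance of 0.97 Å at the product end of the path.

How far have the bonds changed? A word on terms: by bond order is meant the Wiberg bond order in the IAO basis, by charge the IAO charge, at B3LYP-D3(BJ)/def2-SVP. With that settled, the four forming and breaking bonds have made 58% of their change in bond order on average at the transition state. As for H9 on its way across, at the transition state, H9-C9 and O6-H9 are about equally far along. Over the whole path, along the path the bonds change in one stage.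

What about energy? Here is the convention: energies are given in electronic energy at M06-2X/def2-TZVP//B3LYP-D3(BJ)/def2-SVP in the gas phase, unless something else is named, and a barrier is counted from the separated molecules. The calculation gives a reaction energy of 28.5 kcal/mol in electronic energy between the separate, relaxed molecules of the two sides at M06-2X/def2-TZVP//B3LYP-D3(BJ)/def2-SVP in the gas phase. For the climb it gives a barrier of 65.9 kcal/mol in electronic energy above the separated molecules at M06-2X/def2-TZVP//B3LYP-D3(BJ)/def2-SVP in the gas phase. Where does the cost lie? The calculation splits it up: the 63.7 kcal/mol of electronic energy to distort partner A, the 25.1 kcal/mol of electronic energy to distort partner B and the electronic interaction energy of -27.3 kcal/mol between them add up to the barrier of 61.5 kcal/mol in electronic energy above the separated molecules at B3LYP-D3(BJ)/def2-SVP in the gas phase.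

Now the guesses, one at a time. On the height of the climb: the blind forecast of 62.0 kcal/mol for the barrier in electronic energy above the separated molecules at M06-2X/def2-TZVP//B3LYP-D3(BJ)/def2-SVP in the gas phase came out 3.9 kcal/mol too low. On the bond that H9 leaves: the blind forecast of 1.42 Å for H9-C9 at the transition state came out 0.01 Å too short, which counts as a hit. On the bond that H9 makes: the forecast of 1.18 Å for O6-H9 came out 0.02 Å too long, which counts as a hit. On the place of the saddle point along the path: the blind forecast that the transition state would be late does not hold: this is a central transition state.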